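The five-membered ring of `C[C:2]1=[C:4](O)C[N:3]=[C:7]1N` carries a hydroxyl group on C4, a methyl group on C2 and an amino group on C7, and N3 bears nothing beyond its ring bonds. C2 and C4 share a carbon-carbon double bond, so the hydroxyl group stands on an enol carbon. C7 and N3 share a carbon-nitrogen double bond, so the amino group stands on an amidine carbon. C2 and C7 are joined by a single bond, and a methylene group links C4 to N3 to complete the ring. The reaction is drawn as `C[C:2]1=[C:4](O)C[N:3]=[C:7]1N>>C[C:2]1=[C:7](N)[N:3]2C[C:4]21O`. Steps of two public data sets, computed anew, with the same pattern of forming, breaking and order-changing bonds between the same elements make up its class.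

The atoms that change their bonding form a chain within the ring: C4, C2, C7, N3. The two ends of this chain are separated by the methylene group in the reactant. One bond forms in this step and none breaks: C4-N3 forms between the chain ends. C4-C2 drops to a single bond, C7-C2 rises to a double bond and C7-N3 drops to a single bond. No hydrogen changes its position, and the hydroxyl, amino and methyl groups remain on the atoms that carried them. The product `C[C:2]1=[C:7](N)[N:3]2C[C:4]21O` is bicyclic, with a three-membered ring fused to a four-membered ring. The new bond C4-N3 is the edge that these rings share. C4 now bears the hydroxyl group, the methylene carbon, C2 and N3 through four single bonds, and N3 bears three single bonds, to C4, C7 and the methylene carbon. The methyl group on C2 and the amino group on C7 now stand on the two ends of a carbon-carbon double bond.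

Gas phase, electronic energies, barriers from the minimum at the reactant end of the path; the geometries come from B3LYP-D3(BJ)/def2-SVP. This step's barrier is 66.5 kcal/mol at B3LYP/def2-SVP and 67.4 kcal/mol at B3LYP-D3(BJ)/def2-SVP: it moves by +0.9 kcal/mol. The 261 steps of its class computed alike show -0.1 kcal/mol in the median for that change, eight of ten between -0.7 kcal/mol and +0.4 kcal/mol: this step lies over the upper end of that span. The class's median move, -0.1 kcal/mol, is small: what counts on a next step of this class computed alike is the allowance: the barrier at B3LYP/def2-SVP with the median added came within 0.6 kcal/mol of the barrier at B3LYP-D3(BJ)/def2-SVP in eight of ten or more of these steps. This step's own sum, 66.4 kcal/mol, misses its barrier at B3LYP-D3(BJ)/def2-SVP by 1.0 kcal/mol: more than the allowance; taken as it is, the barrier at B3LYP/def2-SVP misses that at B3LYP-D3(BJ)/def2-SVP by 0.9 kcal/mol; this step is itself among the 261 steps counted.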